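What is the barrier of this step, and how does the number depend on the kind of energy and on the starting point of the count? In the reaction `CC(=O)c1ccc(/[CH:3]=[S+:4]/[O-:5])cc1.CC(=O)[C:9]#[CH:2]>>CC(=O)c1ccc([C@@H:3]2[S:4][O:5][CH:2]=[C:9]2C(C)=O)cc1`, C3 carries an acetylphenyl ring and a hydrogen, S4 stands between C3 and O5, C9 carries an acetyl group and C2 carries a hydrogen. Two bonds form, C3-C9 and O5-C2, and C3, S4, O5, C2 and C9 close a ring of five atoms. As drawn, from left to right, this step is a 1,3-dipolar cycloaddition of a sulfine (a thiocarbonyl oxide) to an alkyne.

The forecaster reasoned, mistakenly, that the acetyl group would polarize the triple bond toward attack at C9, when in fact it makes the far carbon, C2, the electrophilic one. On the forecaster's reasoning, the polarization should bring the barrier below that of an unactivated alkyne. The forecaster reasoned that the acetylphenyl group would weaken the nucleophilic character of C3 but that aryl conjugation would help at the transition state. The forecaster expected sulfine stability and weak alkyne activation to keep the barrier above those of the most reactive dipoles. The forecaster reasoned that the reaction energy would come from trading two pi bonds for two new sigma bonds. The forecaster expected the weak sulfur-oxygen bond and the ring to limit the gain. It expected the reaction to run downhill with the loss of the charge-separated sulfine.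

For the energies that follow, barriers are counted from the separated molecules; unless something else is named they are given in electronic energy, in the gas phase, at ωB97M-V/def2-TZVP//B3LYP-D3(BJ)/def2-SVP. The calculation gives a 13.7 kcal/mol barrier in electronic energy above the separated molecules at ωB97M-V/def2-TZVP//B3LYP-D3(BJ)/def2-SVP in the gas phase. The blind forecast of 15.0 kcal/mol for the barrier in electronic energy above the separated molecules at ωB97M-V/def2-TZVP//B3LYP-D3(BJ)/def2-SVP in the gas phase was 1.3 kcal/mol too high, which counts as a hit.

The first correction brings a 14.9 kcal/mol barrier in electronic energy with zero-point energy above the separated molecules at ωB97M-V/def2-TZVP//B3LYP-D3(BJ)/def2-SVP in the gas phase. The enthalpy of activation is the heat content of the saddle point relative to the starting point: the electronic energy difference plus zero-point and thermal energy. For this kind of energy the saddle point stands at a 14.3 kcal/mol barrier in enthalpy above the separated molecules at ωB97M-V/def2-TZVP//B3LYP-D3(BJ)/def2-SVP in the gas phase. Free energy is the next kind, and here the step faces a 28.1 kcal/mol barrier in free energy (harmonic, 1 atm) above the separated molecules at ωB97M-V/def2-TZVP//B3LYP-D3(BJ)/def2-SVP in the gas phase. The treatment of the low modes gives a 28.9 kcal/mol barrier in free energy (low modes after Grimme, 1 atm) above the separated molecules at ωB97M-V/def2-TZVP//B3LYP-D3(BJ)/def2-SVP in the gas phase. The standard state comes last, with a 26.2 kcal/mol barrier in free energy (harmonic, 1 M) above the separated molecules at ωB97M-V/def2-TZVP//B3LYP-D3(BJ)/def2-SVP in the gas phase and a 27.0 kcal/mol barrier in free energy (low modes after Grimme, 1 M) above the separated molecules at ωB97M-V/def2-TZVP//B3LYP-D3(BJ)/def2-SVP in the gas phase.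

The count can also begin at the complex, and from there the step has a 20.7 kcal/mol barrier in electronic energy above the complex of the two partners at ωB97M-V/def2-TZVP//B3LYP-D3(BJ)/def2-SVP in the gas phase. The free-energy count from that complex comes to a 23.3 kcal/mol barrier in free energy (harmonic, 1 atm) above the complex of the two partners at ωB97M-V/def2-TZVP//B3LYP-D3(BJ)/def2-SVP in the gas phase. Counted from the complex of the two partners the barrier in electronic energy at B3LYP-D3(BJ)/def2-SVP in the gas phase is 10.1 kcal/mol higher than counted from the separated molecules. Keep basis-set superposition in mind: with a double-zeta basis, partners that sit close use each other's basis functions, so the complex and the saddle point both come out a few kcal/mol too low relative to the separated molecules.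

The path closes with a reaction energy of -52.4 kcal/mol in electronic energy between the minima at the two ends of the path at ωB97M-V/def2-TZVP//B3LYP-D3(BJ)/def2-SVP in the gas phase. The same path shows a reaction energy of -60.1 kcal/mol in electronic energy between the minima at the two ends of the path at B3LYP-D3(BJ)/def2-SVP in the gas phase. The step delivers a reaction energy of -59.4 kcal/mol in electronic energy between the separate, relaxed molecules of the two sides at ωB97M-V/def2-TZVP//B3LYP-D3(BJ)/def2-SVP in the gas phase. The blind forecast of -48.0 kcal/mol for the reaction energy in electronic energy between the separate, relaxed molecules of the two sides at ωB97M-V/def2-TZVP//B3LYP-D3(BJ)/def2-SVP in the gas phase was 11.4 kcal/mol too high.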